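Look at the step as drawn: `COC(=O)[C:8]1=[CH:4][C@@H:7]2[C@@H](OC)[C@H](C)[C@H:2]1[O:9][C:1]2=O>>COC(=O)[C:8]1=[CH:2][C@@H](C)[C@H](OC)[CH:7]=[CH:4]1.O=[C:1]=[O:9]`. What sits on the reacting atoms? C8 carries the ester group and stands in a double bond to C4. C7 sits next to C4 and holds the carbonyl carbon C1. C2 holds the oxygen O9. So a six-membered carbon ring is spanned by a lactone bridge, which runs from C7 through C1 and O9 to C2. The methoxy and methyl groups sit on the two ring carbons between C7 and C2, with the methoxy group beside C7 and the methyl group beside C2.

The step drawn here, read from left to right, is a retro-Diels-Alder loss of carbon dioxide from the bicyclic adduct of a 2-pyrone and an alkene.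

What must change? C7-C1 breaks and C2-O9 breaks, and the bridge leaves as carbon dioxide. O9-C1 rises to a double bond. In the ring, C7-C4 rises to a double bond, C8-C2 rises to a double bond, and C4-C8 drops to a single bond. You are left with a cyclohexadiene that still carries the ester group on C8.

Now, what would you guess from the structures alone? The forecaster reasoned that the barrier should sit below those of all-carbon retro cycloadditions because the leaving fragment would be so stable. The forecaster reasoned that the step should be markedly exothermic because two fragments and a conjugated diene would form.

So how high is the climb? Before you read any energy, fix the convention: what follows is electronic energy at ωB97M-V/def2-TZVP on geometries from B3LYP-D3(BJ)/def2-SVP in the gas phase wherever nothing else is named, with each barrier counted from the reactant at its lowest located minimum. The calculation arrives at a barrier of 38.2 kcal/mol in electronic energy above the reactant at its lowest located minimum at ωB97M-V/def2-TZVP//B3LYP-D3(BJ)/def2-SVP in the gas phase. On the height of that climb, the blind forecast of 28.0 kcal/mol for the barrier in electronic energy above the reactant at its lowest located minimum at ωB97M-V/def2-TZVP//B3LYP-D3(BJ)/def2-SVP in the gas phase came out 10.2 kcal/mol too low.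

Where else can the count start? The computed path also offers a barrier of 38.2 kcal/mol in electronic energy above the minimum at the reactant end of the path at ωB97M-V/def2-TZVP//B3LYP-D3(BJ)/def2-SVP in the gas phase.

Now keep the structures and change the method. With the saddle point and the minima on both sides kept as optimised at B3LYP-D3(BJ)/def2-SVP, the barrier in electronic energy above the reactant at its lowest located minimum in the gas phase comes to 31.8 kcal/mol at B3LYP-D3(BJ)/def2-SVP, 31.1 kcal/mol at B3LYP/6-31G(d), 29.4 kcal/mol at B3LYP-D3(BJ)/def2-TZVP, 39.1 kcal/mol at ωB97X-D/def2-SVP and 38.2 kcal/mol at ωB97M-V/def2-TZVP. Take the alternatives one at a time, and you can see each move on its own. For the first of them, going from B3LYP-D3(BJ)/def2-SVP to B3LYP/6-31G(d)//B3LYP-D3(BJ)/def2-SVP, in electronic energy in the gas phase, moves the barrier, counted from the reactant at its lowest located minimum, by 0.7 kcal/mol, which counts as about the same. Next, the basis set alone changes: going from B3LYP-D3(BJ)/def2-SVP to B3LYP-D3(BJ)/def2-TZVP//B3LYP-D3(BJ)/def2-SVP, in electronic energy in the gas phase, lowers the barrier, counted from the reactant at its lowest located minimum, by 2.4 kcal/mol. Then the functional changes while the basis set stays: going from B3LYP-D3(BJ)/def2-SVP to ωB97X-D/def2-SVP//B3LYP-D3(BJ)/def2-SVP, in electronic energy in the gas phase, raises the barrier, counted from the reactant at its lowest located minimum, by 7.3 kcal/mol.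

Where does the step lead? The path ends with a -4.6 kcal/mol reaction energy in electronic energy between the minima at the two ends of the path at ωB97M-V/def2-TZVP//B3LYP-D3(BJ)/def2-SVP in the gas phase. The geometry's own level has a -7.6 kcal/mol reaction energy in electronic energy between the minima at the two ends of the path at B3LYP-D3(BJ)/def2-SVP in the gas phase. Next comes a 0.0 kcal/mol reaction energy in electronic energy between the separate, relaxed molecules of the two sides at ωB97M-V/def2-TZVP//B3LYP-D3(BJ)/def2-SVP in the gas phase. The blind forecast of -15.0 kcal/mol for the reaction energy in electronic energy between the separate, relaxed molecules of the two sides at ωB97M-V/def2-TZVP//B3LYP-D3(BJ)/def2-SVP in the gas phase came out 15.0 kcal/mol too low.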